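`Fc1cccc([N:4]=[N+:6]=[N-:3])c1.C[C:5]#[C:7]Br`

On the azide, N4 carries a benzene ring, and that ring holds a fluorine atom meta to the azide group: one ring carbon stands between the carbon bearing N4 and the carbon bearing the fluorine. N4 is the inner nitrogen of the chain, N6 is the middle nitrogen with the formal plus charge, and N3 is the terminal nitrogen with the formal minus charge and no substituent. This aryl azide is `Fc1cccc([N:4]=[N+:6]=[N-:3])c1`. On the other molecule, C5 carries a methyl group and C7 carries a bromine atom, and a triple bond joins these two carbons. Neither alkyne carbon has a hydrogen on it. This bromoalkyne is `C[C:5]#[C:7]Br`.

The two molecules join at both ends of each reacting chain. The new bond N4-C7 forms between the aryl-bearing nitrogen and the bromine-bearing carbon, and the new bond N3-C5 forms between the terminal nitrogen and the methyl-bearing carbon. No bond breaks and no atom leaves. C7-C5, a triple bond in the alkyne, remains as a ring bond of the product, and N4-N6 and N6-N3, the links of the azide chain, remain as ring bonds too.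

The product is the triazole `C[c:5]1[n:3][n:6][n:4](-c2cccc(F)c2)[c:7]1Br`, a ring of five atoms with three nitrogens in a row and two carbons. Going round it, the order is N4, N6, N3, C5, C7. The aryl group stays on N4, with the fluorine in its original ring position. The methyl group stays on C5, next to N3, and the bromine stays on C7, next to N4, so bromine and aryl stand on neighbouring ring atoms. N6 and N3 carry no substituent.

56 reactions that we have computed ourselves make up a card of this reaction's class: each, as drawn, a 1,3-dipolar cycloaddition of an azide to an alkyne, each with a path that joins its two ends; all of them pair an azide with an internal alkyne or ethyne. Energies are electronic energies at ωB97M-V/def2-TZVP//B3LYP-D3(BJ)/def2-SVP in the gas phase; a barrier counts from the separated molecules. Eight of ten barriers of the card lie between 15.1 kcal/mol and 21.6 kcal/mol; the median is 20.0 kcal/mol. The card's test on itself: each member is left out in turn and given the median of the others; the mean absolute error is 2.0 kcal/mol, and 75% of the estimates lie within two kcal/mol. For this reaction the estimate, the median of the other members, is 19.9 kcal/mol. Its calculated barrier is 21.5 kcal/mol. This barrier lies at the upper edge of the span in which eight of ten of the card's barriers lie. The estimate came out 1.6 kcal/mol too low, a miss about as large as the card's mean error of 2.0 kcal/mol. At the saddle point, for N4-C7 the card's middle eight tenths run from 2.15 Å to 2.30 Å, the card's estimate is 2.23 Å, the calculated length 2.26 Å; for N3-C5 the card's middle eight tenths run from 2.12 Å to 2.25 Å, the card's estimate is 2.16 Å, the calculated length 2.15 Å. As judged by how far its bonds have changed, the saddle point is early.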